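`O=[c:1]1[o:3][n:9][c:2](-[c:7]2ccccc2Br)[o:4]1>>O=[C:1]=[O:3].Brc1cccc[c:7]1[N:9]=[C:2]=[O:4]`

`CCc1cccc[c:7]1-[c:2]1[n:9][o:3][c:1](=O)[o:4]1>>CCc1cccc[c:7]1[N:9]=[C:2]=[O:4].O=[C:1]=[O:3]`

The two reactions shown share their class: either one, taken from left to right as drawn, is a loss of carbon dioxide from a dioxazolone to an isocyanate (the Lossen type).

The bromo member and the ethyl member have the same reacting core: the left-hand side of each is a single molecule, a benzene ring carrying a five-membered dioxazolone ring, and the right-hand side of each is two molecules, carbon dioxide and an isocyanate. The dioxazolone ring runs C1, O3, N9, C2, O4 and back to C1, with C1 also bearing a carbonyl oxygen outside the ring. C2 is the ring atom attached to C7 of the benzene ring. The bond changes are the same in both members. C7-N9 forms, a bond that the left-hand side does not have. C7-C2, N9-O3 and C1-O4 are gone. C2-O4 rises to a double bond, and so does O3-C1. On the right-hand side, carbon dioxide is C1 with O3 and the carbonyl oxygen, and the isocyanate has C7 bonded to N9, N9 to C2 and C2 to O4. The one group changed is the substituent on the ring carbon beside C7: a bromine atom in the bromo member, an ethyl group in the ethyl member. On both sides of each reaction it stands next to C7, an atom whose bonds change.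

Lower means more negative or less positive, and a lower member is named only where the two differ by more than 1.0 kcal/mol; both reaction energies are defined alike: the difference between the separate, relaxed molecules of the two sides, with the left-hand side subtracted; neither kind of energy has structures of its own: structures and harmonic frequencies are those of B3LYP-D3(BJ)/def2-SVP; neither the level nor the medium changes: each number is a reaction energy at B3LYP-D3(BJ)/def2-SVP in the gas phase; free energy is meant at 298.15 K, with each molecule as an ideal gas at 1 atm; both reactions split one molecule into two; the entropy gained with the new free motion enters only the free energy, with a minus sign.

The reaction energies in electronic energy are -46.3 kcal/mol (the bromo member) and -42.1 kcal/mol (the ethyl member): a difference of 4.2 kcal/mol, and the bromo member lies lower.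

Taken in free energy, the reaction energy is -59.9 kcal/mol in the bromo member's case and -56.7 kcal/mol in the ethyl member's; the difference comes to 3.2 kcal/mol, and the lower value belongs to the bromo member.

The difference, the ethyl member's reaction energy less the bromo member's, is what a formal exchange would cost or give: the ethyl member's reaction forwards together with the bromo member's backwards.

The shifts from electronic energy to free energy are -13.6 kcal/mol (the bromo member) and -14.6 kcal/mol (the ethyl member); the difference between the two changes by 1.0 kcal/mol, from +4.2 kcal/mol to +3.2 kcal/mol.

For this class the count runs over 269 pairs, which draw on 190 reactions: this change of the kind of energy shifts a reaction energy by 14.1 kcal/mol and the difference within a pair by 0.3 kcal/mol, median sizes; in eight pairs out of ten the difference changes by at most 0.6 kcal/mol; of 104 pairs with a lower member in electronic energy, that member is still the lower in free energy in 93, the other one in none, and the call is too close in 11; the pairs counted for the class include this pair.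

For a pair of the class that was not counted, take the difference as it stands in electronic energy and use that value in free energy: eight pairs out of ten stay within 0.6 kcal/mol; the lower member stays the lower in 93 of 104 pairs that can be ranked; for a single reaction energy the median shift is 14.1 kcal/mol: at least twice a difference's 0.3 kcal/mol; what is measured is the change of the kind of energy, not the error of the harmonic treatment.

This pair's own difference changes by 1.0 kcal/mol between the two settings, outside the rule's 0.6 kcal/mol; and the bromo member keeps the lower reaction energy from electronic energy to free energy.

How often such an estimate holds was counted on some computed cases of the class; for further cases it may hold less often.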